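Which bonds have to be made and broken in `C/[N:8]=[C:7](\c1ccccc1)[O:1][c:4]1ccccc1>>C[N:8]([C:7](c1ccccc1)=[O:1])[c:4]1ccccc1`?

As drawn, from left to right, this step is a Chapman rearrangement.

C4-N8 forms and C4-O1 breaks, and those two are the only bonds that form or break. Let us take the reacting atoms one at a time in the reactant, `C/[N:8]=[C:7](/[O:1][c:4]1ccccc1)c1ccccc1`. C4 is one carbon of an unsubstituted phenyl ring, and its one link outside that ring goes to O1. O1 carries two single bonds, one to C4 and one to C7, and so it bridges the phenyl ring and C7. C7 has three partners: O1 through a single bond, N8 through a double bond, and a second unsubstituted phenyl ring. N8 has its double bond to C7 and a single bond to a methyl group. The reactant is an aryl imidate.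

Now read the chain C4, O1, C7, N8. C4 stands at one end and N8 at the other, and the new bond joins these two ends. The phenyl ring that holds C4 thus exchanges O1 for N8 as its partner. The bonds at C7 change as well: O1-C7 rises to a double bond, and C7-N8 drops to a single bond. The methyl group on N8 and the phenyl ring on C7 keep their bonds, and each side of the reaction holds fourteen carbons, thirteen hydrogens, one nitrogen and one oxygen, with zero formal charge on every atom.

The product, `C[N:8]([C:7](=[O:1])c1ccccc1)[c:4]1ccccc1`, is a tertiary amide: N8 now bears three carbon groups, including the phenyl ring through C4, and O1 is bonded to C7 alone, as a carbonyl oxygen.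

B3LYP-D3(BJ)/def2-SVP, gas phase, for energies, geometries and harmonic frequencies alike; in this class one molecule passes through the saddle point, and both barriers count from the reactant at its lowest located minimum. Added here is the change in zero-point energy, the energy that a molecule's vibrations keep even at absolute zero. In electronic energy 39.3 kcal/mol, with zero-point energy 37.8 kcal/mol: this reaction's correction comes to -1.5 kcal/mol. Over 127 counted reactions of the class: a median of -1.7 kcal/mol, -1.9 kcal/mol to -1.4 kcal/mol for four in five. What to try on a further reaction of the class: take off 1.7 kcal/mol, allow a margin of 0.3 kcal/mol; at least four cases in five stayed inside that. Here: 39.3 kcal/mol less 1.7 kcal/mol leaves 37.6 kcal/mol, against 37.8 kcal/mol computed: 0.2 kcal/mol apart, inside the margin.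

How often such an estimate holds was counted on some computed cases of the class; for further cases it may hold less often.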